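Good morning, everyone. Start with the groups on the atoms that react, in the reaction as drawn: `Clc1cccc([N:8]=[N+:9]=[N-:6])c1.C=CC(=O)[CH:7]=[CH2:2]>>C=CC(=O)[C@H:7]1[N:6]=[N:9][N:8](c2cccc(Cl)c2)[CH2:2]1`. On the left you have a chain of three nitrogens, N8, N9 and N6. N8 carries a benzene ring, and that ring holds a chlorine meta to the carbon bonded to N8. N6 stands at the open end of the chain and carries no group. N9 sits in the middle with the formal positive charge, and N6 holds the formal negative charge. Now the second molecule. C2 is a methylene end, with two hydrogens on it. Its neighbour C7 bears one hydrogen and the carbonyl group. On the other side of that carbonyl group stands a second vinyl group, and the drawing leaves that one untouched.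

As drawn, from left to right, this step is a 1,3-dipolar cycloaddition of an azide to an alkene.

Read off what has to happen. Two bonds form, N8-C2 and N6-C7. C2-C7 drops to a single bond, and N8-N9 drops to a single bond. The formal charges on N9 and N6 are gone in the drawn product, which holds a five-membered ring of C2, C7, N6, N9 and N8. N8 keeps its benzene ring and C7 keeps its carbonyl group, so you find those two groups on the ring atoms to either side of C2.

Now to the calculation, and a word on its terms. What follows is electronic energy at B3LYP-D3(BJ)/def2-SVP in the gas phase, with each barrier counted from the complex of the two partners, wherever nothing else is named. Bond orders are Wiberg bond orders in the IAO basis and charges are IAO charges.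

Keep your eye on N8-C2 and N6-C7 as we walk the path. 24% into the stretch of the path in which the bonds change, the electronic energy at B3LYP-D3(BJ)/def2-SVP in the gas phase stands at 13.3 kcal/mol above the complex of the two partners; N8-C2 is 2.28 Å long (bond order 0.17), N6-C7 is 2.50 Å long (0.11).

Where does the transition state lie? 45% of the stretch of the path in which the bonds change lies before the transition state.

How far have the two forming bonds come there? The two forming bonds have made 35% of their change in bond order at the transition state, on average: by that measure (under 40% early, over 60% late) it is early; where it lies on the way, in per cent of the stretch, is another measure.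

How long are N8-C2 and N6-C7 at the transition state? 45% into the stretch of the path in which the bonds change, the electronic energy at B3LYP-D3(BJ)/def2-SVP in the gas phase stands at 16.8 kcal/mol above the complex of the two partners; N8-C2 is 2.06 Å long (bond order 0.38), N6-C7 is 2.24 Å long (0.30).

And how high is the barrier? You are looking at a barrier of 16.8 kcal/mol in electronic energy above the complex of the two partners at B3LYP-D3(BJ)/def2-SVP in the gas phase. Right beside it stands a barrier of 20.2 kcal/mol in electronic energy above the complex of the two partners at ωB97M-V/def2-TZVP//B3LYP-D3(BJ)/def2-SVP in the gas phase.

The path has a single stage.

Go over the top now and look once more at N8-C2 and N6-C7. 97% into the stretch of the path in which the bonds change, the electronic energy at B3LYP-D3(BJ)/def2-SVP in the gas phase stands at 12.5 kcal/mol below the complex of the two partners; N8-C2 is 1.53 Å long (bond order 0.92), N6-C7 is 1.63 Å long (0.88). From the point at 97% of that stretch the energy has 8.5 kcal/mol yet to fall to the minimum at the product end of the path. For the whole step you have a -21.0 kcal/mol reaction energy in electronic energy between the minima at the two ends of the path at B3LYP-D3(BJ)/def2-SVP in the gas phase.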